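In `[N-:5]=[N+:1]=[N:8][c:9]1ccc(-c2cccnc2)c[n:2]1` the carbon C9 of a pyridine ring carries an azido group, a chain of three nitrogens attached through N8, with N1 in the middle and N5 at the free end. As drawn, N1 bears a formal positive charge and N5 a formal negative one. The ring nitrogen N2 is a direct neighbour of C9, so the free end of the chain and the ring nitrogen lie four bonds apart through C9. The other neighbour of C9 is a ring carbon bearing hydrogen. Three bonds around the ring from C9 stands the carbon that carries the second substituent, a further pyridine ring joined by a carbon-carbon single bond. In that further ring, one carbon atom separates the attachment carbon from the ring nitrogen.

The reaction takes place within this one molecule, and the one new connection joins the end of the chain to the ring nitrogen: N2-N5 forms, and in the same step C9-N8 gains double-bond character. The bond N1-N5 remains a connection in the product, now inside the new ring. Every atom keeps the neighbours it had, and N2 and N5 each acquire one more.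

The product, `c1cncc(-c2cc[c:9]3[n:8][n:1][n:5][n:2]3c2)c1`, is bicyclic: a five-membered ring of four nitrogens and one carbon is fused to a six-membered ring. The new ring runs through C9, N8, N1, N5 and N2, and the bond between C9 and N2 is shared by both rings. The three nitrogens of the azido group are now ring atoms, and the drawn product carries no formal charges. The further pyridine ring stays on its carbon, now a substituent of the six-membered ring of the fused system.

53 reactions that we have computed ourselves make up a card of this reaction's class: each, as drawn, an azide-tetrazole ring closure, each with a path that joins its two ends; all of them start from a 2-azidopyridine with a group at position 5. At ωB97M-V/def2-TZVP//B3LYP-D3(BJ)/def2-SVP in the gas phase, all energies are electronic; a barrier counts from the minimum at the reactant end of the path. On the card the middle eight tenths of the barriers run from 19.9 kcal/mol to 20.5 kcal/mol, around a median of 20.2 kcal/mol. As an estimate for a member left out, the median of the others has a mean absolute error of 0.2 kcal/mol; for 100% of the members it lies within two kcal/mol. For this reaction the estimate, the median of the other members, is 20.2 kcal/mol. The barrier from the calculation itself is 20.4 kcal/mol. Against the card's middle eight tenths this barrier lies at the span's upper edge. At 0.2 kcal/mol too low, the estimate's miss is about as large as the card's mean error of 0.2 kcal/mol. At the saddle point, N2-N5 measures 1.97 Å to 1.98 Å in eight of ten of the card's reactions, 1.98 Å by the card's estimate and 1.97 Å in the calculation. Judged by how far the bond changes have come, the transition state is early.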